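Three bonds have to change in `COC[C@@H:2](C)[CH2:7][N+:8](C)(C)[O-:3]>>COC[C:2](C)=[CH2:7].C[N:8](C)[OH:3]`: H2-O3 forms, while H2-C2 and C7-N8 break. As drawn, from left to right, this step is a Cope elimination. The reactant `COC[C@@H:2](C)[CH2:7][N+:8](C)(C)[O-:3]` is an amine oxide: N8 carries a formal positive charge and is bonded to two methyl groups, the methylene carbon C7 and O3, which carries a formal negative charge. C7 links N8 to C2. C2 is the one stereocentre of the reactant, and besides C7 it bears H2, a methyl group and a methoxymethyl group. Read along the bonds, the reacting atoms make the open chain H2, C2, C7, N8, O3, with the hydrogen at one end and the oxygen that receives it at the other. One molecule gives two. In the alkene `[CH2:7]=[C:2](C)COC`, C2-C7 rises to a double bond: C7 is now a terminal methylene end, and C2 bears the methyl and methoxymethyl groups. The other product, `C[N:8](C)[OH:3]`, is a hydroxylamine in which neutral N8 keeps its two methyl groups and neutral O3 bears the former H2. Both barriers are electronic energies in the gas phase, counted from the reactant at its lowest located minimum, on geometries from B3LYP-D3(BJ)/def2-SVP. Between M06-2X/def2-TZVP and ωB97M-V/def2-TZVP this step's barrier moves by -0.5 kcal/mol: from 29.3 kcal/mol to 28.8 kcal/mol. Of its class 58 steps are computed alike: for them that move has a median of -0.7 kcal/mol, and eight of ten lie between -1.0 kcal/mol and 0.0 kcal/mol: this step lies inside that span. For a next step computed alike expect the barrier at ωB97M-V/def2-TZVP within 0.7 kcal/mol of its barrier at M06-2X/def2-TZVP plus the class's median: of the steps counted, eight of ten or more bear that out. This step's own barriers, 29.3 kcal/mol at M06-2X/def2-TZVP and 28.8 kcal/mol at ωB97M-V/def2-TZVP, differ by 0.5 kcal/mol; adding the median gives 28.6 kcal/mol and leaves 0.2 kcal/mol: within the allowance. This step is itself among the 58 steps counted.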